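`CC(C)O[C@H:7]1[CH:3]=[CH:2][S:9]1>>CC(C)O/[CH:7]=[CH:3]/[CH:2]=[S:9]`

`Fc1ccc([C@H:7]2[CH:3]=[CH:2][S:9]2)cc1>>Fc1ccc(/[CH:7]=[CH:3]/[CH:2]=[S:9])cc1`

Read from left to right, both reactions drawn here are of one class: each is a four-electron ring opening of a 2H-thiete.

The single change between the two structures is the group on C7. The isopropoxy member carries an isopropoxy group there, bound through its oxygen; the 4-fluorophenyl member carries a 4-fluorophenyl group, bound through a ring carbon, with fluorine on the ring carbon opposite that point of attachment. The rest of each reactant is one four-membered ring of S9, C2, C3 and C7, in which S9 is joined to C2 and to C7, C3 is joined to C7, and C2 and C3 share a double bond. C7 also bears one hydrogen and is a stereocentre. In both reactions one bond breaks, S9-C7, and the ring opens; no bond forms between atoms that were unbonded. C3-C7 rises to a double bond, S9-C2 rises to a double bond, and C2-C3 drops to a single bond. The changed group sits directly on a reacting atom: C7 is an end of S9-C7 and of C3-C7. Each product is an open-chain thioaldehyde, with S9 at one end, doubly bonded to C2, and C7 at the other end, bearing the group, which is drawn trans to C2 across C3-C7.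

Either member's barrier starts from the reactant at its lowest located minimum; which barrier is the lower is said only for gaps over 1.0 kcal/mol; no structure is optimised anew for the other kind of energy: geometries and harmonic frequencies are those of B3LYP-D3(BJ)/def2-SVP; the barriers are told at B3LYP-D3(BJ)/def2-SVP, in the gas phase, all of them; for the free energies every molecule counts as an ideal gas at 1 atm and 298.15 K.

In electronic energy the calculation gives 6.6 kcal/mol for the isopropoxy member and 14.0 kcal/mol for the 4-fluorophenyl member: the isopropoxy member has the lower one, by 7.4 kcal/mol.

In free energy one finds a barrier of 5.8 kcal/mol for the isopropoxy member and of 13.5 kcal/mol for the 4-fluorophenyl member, a gap of 7.7 kcal/mol with the isopropoxy member as the lower.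

The change from electronic energy to free energy moves the isopropoxy member's barrier by -0.8 kcal/mol and the 4-fluorophenyl member's by -0.5 kcal/mol; taken as the 4-fluorophenyl member's barrier less the isopropoxy member's, the gap is +7.4 kcal/mol in electronic energy and +7.7 kcal/mol in free energy, a move of 0.3 kcal/mol.

For the 54 pairs counted in this class, which 45 reactions make up, by size, the median move is 0.9 kcal/mol for a barrier and 0.2 kcal/mol for a gap, and eight gaps of ten move by 0.5 kcal/mol or less; of the 37 pairs whose gap is called in electronic energy, the order is kept in free energy by 35, turned round by none and too close to call for 2; the count holds this pair too.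

Should a further pair of this class come up, the gap in free energy is estimated as the gap in electronic energy, plus or minus 0.5 kcal/mol in eight cases of ten; the barriers themselves move at least twice as far: 0.9 kcal/mol in the median against 0.2 kcal/mol; the 0.5 kcal/mol comes from the spread of the gaps' moves and holds nothing of the error of the harmonic treatment.

Worked on this pair: a move of 0.3 kcal/mol, within the 0.5 kcal/mol that eight of ten keep; the order of the two holds, with the isopropoxy member the lower in electronic energy as in free energy.

How often such an estimate holds was counted on some computed cases of the class; for further cases it may hold less often.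

With the geometries unchanged, a better level, ωB97M-V/def2-TZVP, gives electronic barriers of 11.9 kcal/mol for the isopropoxy member and 21.6 kcal/mol for the 4-fluorophenyl member.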